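The forecaster could see the two structures, the bonds that change, the level, the medium and what was asked; it could see no number of the calculation. The drawing in front of it was this: `C[C:6]#[N+:2][S-:3].O=C/[CH:8]=[CH:7]/c1ccco1>>C[C:6]1=[N:2][S:3][C@@H:8](C=O)[C@@H:7]1c1ccco1`.

As drawn, from left to right, this step is a 1,3-dipolar cycloaddition of a nitrile sulfide to an alkene.

Partner A is `C[C:6]#[N+:2][S-:3]`, which bears N2, S3 and C6, and partner B is `O=C/[CH:8]=[CH:7]/c1ccco1`, which bears C7 and C8. In partner A, C6 carries a methyl group and a triple bond to N2, and N2 is joined to S3; N2 is drawn with a positive charge and S3 with a negative one. In partner B, C7 and C8 share a double bond, C7 carries the furan ring and C8 carries the aldehyde group.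

What must change? Two new bonds form, C6-C7 and S3-C8. C6-N2, drawn triple in partner A, is drawn double in the product, and C7-C8 drops to a single bond. The product is drawn with a five-membered ring.

What should the contacts look like at the transition state? The forecaster reasoned that the aldehyde group would draw on the alkene and make C7 the electrophilic end. It reasoned that the furan ring could support positive character on C7. It mistook C6 for the nucleophilic end of partner A, which in a nitrile sulfide is the sulfur, and so expected C6 to be the nucleophile toward C7; it expected the soft sulfur to find C8. The forecaster expected C6-C7 to be the shorter of the two contacts. It expected S3-C8 to stay long, since a large, polarizable sulfur should be able to bond at long range.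

What should the barrier be? The forecaster reasoned that partner A would be reactive and cheap to distort. It reasoned too that partner B would be activated. The forecaster inferred its barrier from these two points.

Where on the path should the transition state stand? The forecaster reasoned that partner A would lie high in energy and that the reaction would release a great deal of energy, so the transition state should come early, with both forming bonds still long.

How high is the climb, then? What follows is electronic energy at M06-2X/def2-TZVP on geometries from B3LYP-D3(BJ)/def2-SVP in the gas phase wherever nothing else is named, with each barrier counted from the complex of the two partners. The calculation arrives at a barrier of 15.1 kcal/mol in electronic energy above the complex of the two partners at M06-2X/def2-TZVP//B3LYP-D3(BJ)/def2-SVP in the gas phase. The blind forecast of 12.0 kcal/mol for the barrier in electronic energy above the complex of the two partners at M06-2X/def2-TZVP//B3LYP-D3(BJ)/def2-SVP in the gas phase lies 3.1 kcal/mol under the calculated value. Over the whole step there is a reaction energy of -30.1 kcal/mol in electronic energy between the minima at the two ends of the path at M06-2X/def2-TZVP//B3LYP-D3(BJ)/def2-SVP in the gas phase.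

What sort of path lies between the two ends? The path runs in one stage, over a saddle point with a single imaginary frequency of 357i cm-1. Of the stretching of the two forming bonds in the imaginary mode, C6-C7 makes up 80%.

How long are the contacts at that saddle point? The optimised structure has C6-C7 at 2.16 Å at the transition state; the forecast of 2.20 Å for C6-C7 is 0.04 Å longer than the calculated value and counts as a hit. For the sulfur contact the computed geometry has S3-C8 at 2.66 Å; the forecast of 2.65 Å for S3-C8 is 0.01 Å shorter than the calculated value and counts as a hit. In the closed ring the same two bonds appear with C6-C7 at 1.54 Å at the product end of the path and S3-C8 at 1.87 Å.

Which way does charge pass between the partners? The orbitals come in here. Partner A has the HOMO of partner A at -5.7 eV at B3LYP-D3(BJ)/def2-SVP and the LUMO of partner A at -0.2 eV at B3LYP-D3(BJ)/def2-SVP. Partner B has the HOMO of partner B at -6.3 eV at B3LYP-D3(BJ)/def2-SVP and the LUMO of partner B at -2.3 eV at B3LYP-D3(BJ)/def2-SVP. The gap from the HOMO of partner B to the LUMO of partner A at B3LYP-D3(BJ)/def2-SVP, 6.2 eV, is larger than the gap from the HOMO of partner A to the LUMO of partner B at B3LYP-D3(BJ)/def2-SVP, 3.4 eV. By bond order is meant the Wiberg bond order in the IAO basis, by charge the IAO charge, at B3LYP-D3(BJ)/def2-SVP. In the calculation, partner A has given up 0.13 e of charge at the transition state, and partner B has taken up 0.13 e of charge at the transition state.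

How far have the bonds come at the saddle point? The two new bonds show a C6-C7 bond order of 0.33 at the transition state and an S3-C8 bond order of 0.26. The two other changing bonds stand at a C6-N2 bond order of 2.16 and a C7-C8 bond order of 1.44. C6-C7 has covered 34% of the way to its product bond order, and S3-C8 has covered 28% of the way to its product bond order. On average the two forming bonds stand at 31% of their change in bond order. On the place of the saddle point along the path, the blind forecast that the transition state would be early holds: the transition state is early. On the same geometries the more reliable ωB97M-V/def2-TZVP gives this step a reaction energy of -37.3 kcal/mol.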